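`CO[C:6](C)=[C:5]=O.FC(F)C[CH:7]=[O:8]>>CO[C@@:6]1(C)[C:5](=O)[O:8][C@H:7]1CC(F)F`

`CO[C:6](C)=[C:5]=O.COCC[CH:7]=[O:8]>>COCC[C@H:7]1[C@@:6](C)(OC)[C:5](=O)[O:8]1`

Each of the two reactions drawn here, read from left to right, is a [2+2] cycloaddition of a ketene with a carbonyl compound to a beta-lactone.

Both reactions start from the same ketene, in which C6 carries a methoxy group and a methyl group and is joined by a double bond to C5, whose other double bond goes to the terminal oxygen. Its partner in both is an aldehyde with the same reacting unit: C7 carries one hydrogen and a methylene carbon and is joined by a double bond to O8. In both reactions two bonds form, C6-C7 and C5-O8. C6-C5 drops to a single bond, and C7-O8 drops to a single bond. The one group that is changed stands on the aldehyde's methylene carbon, which lies between that group and C7. It is a difluoromethyl group in the difluoromethyl member and a methoxymethyl group in the methoxymethyl member. The changed group is attached to neither C7 nor any other atom that forms a bond. Each product is a four-membered lactone. Its ring runs through C5, C6, C7 and O8, with C5 keeping its exocyclic oxygen as a carbonyl group. C6 keeps the methoxy and methyl groups, and C7 keeps its hydrogen and the side chain with the changed group.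

The two barriers have the same kind of zero: the separated molecules; a gap is called only where it is larger than 1.0 kcal/mol; the geometries come from B3LYP-D3(BJ)/def2-SVP for both levels; every barrier below is an electronic energy in the gas phase.

At M06-2X/def2-TZVP the calculation gives 19.4 kcal/mol for the difluoromethyl member and 20.7 kcal/mol for the methoxymethyl member: the difluoromethyl member has the lower barrier, by 1.3 kcal/mol.

At ωB97M-V/def2-TZVP one finds a barrier of 19.6 kcal/mol for the difluoromethyl member and of 21.0 kcal/mol for the methoxymethyl member, a gap of 1.4 kcal/mol with the difluoromethyl member as the lower.

The change from M06-2X/def2-TZVP to ωB97M-V/def2-TZVP moves the difluoromethyl member's barrier by +0.2 kcal/mol and the methoxymethyl member's by +0.3 kcal/mol; with its sign, as the methoxymethyl member's barrier less the difluoromethyl member's, the gap reads +1.3 kcal/mol and then +1.4 kcal/mol: a move of 0.1 kcal/mol.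

Across 461 counted pairs of 357 reactions in this class, 1.0 kcal/mol is the median size of a barrier's move and 0.2 kcal/mol that of a gap's; eight of ten gaps move by 0.6 kcal/mol or less; 335 of the pairs have a gap that is called at M06-2X/def2-TZVP: at ωB97M-V/def2-TZVP the order is kept in 322 of these, turned round in none and too close to call in 13; this pair is one of those counted.

If a further pair of this class is in question, the gap at ωB97M-V/def2-TZVP is usually found within 0.6 kcal/mol of the gap at M06-2X/def2-TZVP; a barrier by itself moves by 1.0 kcal/mol in the median, at least twice as far as a gap (0.2 kcal/mol); how true either level is lies outside these numbers.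

With 0.1 kcal/mol, the move of this pair's gap lies within the allowance of 0.6 kcal/mol; the order of the two holds, with the difluoromethyl member the lower at M06-2X/def2-TZVP as at ωB97M-V/def2-TZVP.

How often such an estimate holds was counted on some computed cases of the class; for further cases it may hold less often.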